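`[CH:6]#[N+:1][S-:7].C[C:9](C)=[CH:8]c1cccnc1`

Which bonds have to be made and which have to give up bond order, among C6, N1, S7, C8 and C9? Look at the reaction as drawn: `[CH:6]#[N+:1][S-:7].C[C:9](C)=[CH:8]c1cccnc1>>C[C:9]1(C)[CH:6]=[N:1][S:7][C@@H:8]1c1cccnc1`. As drawn, from left to right, this step is a 1,3-dipolar cycloaddition of a nitrile sulfide to an alkene.

Two new bonds are needed, C6-C9 and S7-C8, and you break no bond outright. Now take the partners in turn. What does the nitrile sulfide `[CH:6]#[N+:1][S-:7]` bring? It is a chain of three heavy atoms, C6, N1 and S7. C6 carries one hydrogen and a triple bond to N1. N1 bears the formal positive charge, and S7, at the other end of the chain, bears the formal negative charge. And the alkene `C[C:9](C)=[CH:8]c1cccnc1`? Its double bond joins C9 to C8. C9 carries two methyl groups. C8 carries one hydrogen and a pyridine ring, joined through a ring carbon meta to the ring nitrogen. Which end meets which? C6 bonds to C9, the carbon with the two methyl groups, and S7 bonds to C8, the carbon with the pyridine ring. C9-C8 drops to a single bond. C6-N1 is a triple bond on the left of the drawing and a double bond on the right. What do you get? You get `C[C:9]1(C)[CH:6]=[N:1][S:7][C@@H:8]1c1cccnc1`, with a new five-membered ring made up of C6, N1, S7, C8 and C9. Both formal charges are gone, and C8 is drawn as a stereocentre, bearing S7, its hydrogen and the pyridine ring.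

Geometries from B3LYP-D3(BJ)/def2-SVP; on them electronic energies in the gas phase, barriers from the separated molecules. This step's barrier reads 6.2 kcal/mol at B3LYP-D3(BJ)/def2-SVP and 8.6 kcal/mol at B3LYP-D3(BJ)/def2-TZVP, a move by +2.4 kcal/mol. The 462 steps of its class computed alike show +3.0 kcal/mol in the median for that change, eight of ten between +2.2 kcal/mol and +4.2 kcal/mol: this step lies inside that span. What to allow for on a next step of this class computed alike: 1.2 kcal/mol around the barrier at B3LYP-D3(BJ)/def2-SVP with the class's median added, as in eight of ten or more of these steps. For this step the sum is 9.2 kcal/mol and the barrier at B3LYP-D3(BJ)/def2-TZVP 8.6 kcal/mol: 0.6 kcal/mol apart, within the allowance; with nothing added the two barriers lie 2.4 kcal/mol apart; this step is itself among the 462 steps counted.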